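What does the drawn reactant `N#Cc1ccc([CH2:5]/[CH:1]=[CH:7]\[CH:3]=[CH2:8])cc1` put next to the reacting atoms? C5 is a methylene carbon. On one side it carries a benzene ring with a cyano group in the para position; on the other it is bonded to C1, the start of a chain of two double bonds, C1-C7 and C3-C8, joined through C7-C3. C8 is the unsubstituted methylene end of that chain. H5 is one of the hydrogens on C5.

What has to change to reach `N#Cc1ccc(/[CH:5]=[CH:1]/[CH:7]=[CH:3]\[CH3:8])cc1`? H5-C5 breaks and H5-C8 forms, so the hydrogen passes from one end of the five-carbon chain to the other. C5-C1 rises to a double bond and C7-C3 rises to a double bond, while C1-C7 drops to a single bond and C3-C8 drops to a single bond. In the product the two double bonds stand directly next to the benzene ring, and C8 has become a methyl group.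

A sceptic wants a convention settled before any energy is quoted: barriers are counted from the reactant at its lowest located minimum; unless something else is named they are given in electronic energy, in the gas phase, at B3LYP-D3(BJ)/def2-SVP. The saddle point and the minima on both sides were optimised at B3LYP-D3(BJ)/def2-SVP; every other level is a single point on those structures.

How strongly does the barrier of this one step depend on the level that evaluates it? What does the change of basis set do, with the same functional kept? In the calculation, going from B3LYP-D3(BJ)/def2-SVP to B3LYP-D3(BJ)/def2-TZVP//B3LYP-D3(BJ)/def2-SVP, in electronic energy in the gas phase, raises the barrier, counted from the reactant at its lowest located minimum, by 1.6 kcal/mol.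

And what happens when both the functional and the basis set are exchanged? Here going from B3LYP-D3(BJ)/def2-SVP to M06-2X/6-311+G(d,p)//B3LYP-D3(BJ)/def2-SVP, in electronic energy in the gas phase, raises the barrier, counted from the reactant at its lowest located minimum, by 3.7 kcal/mol.

Shifts alone do not tell how high the hydrogen has to be carried. What are the barriers themselves, level by level, in the same order? The answer for this saddle point: with the saddle point and the minima on both sides kept as optimised at B3LYP-D3(BJ)/def2-SVP, the barrier in electronic energy above the reactant at its lowest located minimum in the gas phase comes to 30.8 kcal/mol at B3LYP-D3(BJ)/def2-SVP, 32.4 kcal/mol at B3LYP-D3(BJ)/def2-TZVP and 34.6 kcal/mol at M06-2X/6-311+G(d,p).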